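The bonds that have to be made and broken are read from the labels of the reaction `C[N-:2][N+:1]#[C:8]C(F)(F)F.O=[N+]([O-])[CH:4]=[CH2:3]>>C[N:2]1[N:1]=[C:8](C(F)(F)F)[C@H:4]([N+](=O)[O-])[CH2:3]1`. As drawn, from left to right, this step is a 1,3-dipolar cycloaddition of a nitrile imine to an alkene. Two bonds form, C8-C4 and N2-C3, and no bond is broken outright. In `C[N-:2][N+:1]#[C:8]C(F)(F)F` the chain runs from N2 through N1 to C8. N2 carries a methyl group and the formal negative charge. N1 carries the formal positive charge and is joined to C8 by a triple bond. C8 has no hydrogen, and its one other substituent is the trifluoromethyl group. In `O=[N+]([O-])[CH:4]=[CH2:3]`, nitroethene, C4 and C3 are joined by a double bond. C4 carries the nitro group and one hydrogen, while C3 is the methylene end, with two hydrogens. The labels pair the ends of the two molecules: C8, the carbon of the triple bond, meets C4, the carbon bearing the nitro group, and N2, the methylated nitrogen, meets C3, the methylene end. The two substituted carbons, C8 and C4, become neighbours. The triple bond C8-N1 drops to a double bond, and the double bond C4-C3 drops to a single bond. The drawn product `C[N:2]1[N:1]=[C:8](C(F)(F)F)[C@H:4]([N+](=O)[O-])[CH2:3]1` holds a new five-membered ring of N2, N1, C8, C4 and C3, and the formal charges on N1 and N2 are gone. N2 now bears C3 beside its methyl group, C8 bears C4 beside its trifluoromethyl group, and C4 is a stereocentre as drawn. Electronic energies in the gas phase, barriers from the complex of the two partners; both levels on geometries from B3LYP-D3(BJ)/def2-SVP. The two molecules first bind to a complex that lies 5.3 kcal/mol below them at M06-2X/def2-TZVP; from the separated molecules the saddle point stands at 3.6 kcal/mol: the barriers here count from the complex, where the climb starts. At M06-2X/def2-TZVP this step's barrier is 8.9 kcal/mol, at ωB97M-V/def2-TZVP 7.9 kcal/mol: a move by -1.0 kcal/mol. Eight of ten of the 285 steps of its class computed alike show a move between -1.4 kcal/mol and -0.5 kcal/mol, with a median of -1.0 kcal/mol: this step lies inside that span. A next step of this class computed alike: its barrier at M06-2X/def2-TZVP plus the class's median, give or take 0.5 kcal/mol, is what to expect at ωB97M-V/def2-TZVP: it held in eight of ten or more of these steps. For this step the sum is 7.9 kcal/mol and the barrier at ωB97M-V/def2-TZVP 7.9 kcal/mol: 0.0 kcal/mol apart, within the allowance; taken as it is, the barrier at M06-2X/def2-TZVP misses that at ωB97M-V/def2-TZVP by 1.0 kcal/mol; this step is itself among the 285 steps counted.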